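Let us begin with what the forecaster had in front of it. It could see the structures, the bonds that change, the level, the medium and the question. It could see no number from the calculation. You start with the same drawing:

`C([C@@H](N(S(c1ccc(cc1)-c1onc(-c2ccc(C)s2)n1)(=O)=O)CC)[C@:3]([NH2+:11]CCC)([O-:1])OC)(C)C.c1cc[nH:5][c:10](=[O:7])c1>>c1c(sc(C)c1)-c1nc(on1)-c1ccc(S(=O)(N(CC)[C@@H]([C@:3](OC)([NH:11]CCC)[OH:1])C(C)C)=O)cc1.c1cc[c:10]([OH:7])[n:5]c1`

The change drawn is a proton relay via 2-pyridone which converts a zwitterionic tetrahedral adduct into the neutral one.

Read the left side with me. What sits on C3? C3 carries O1, N11, a methoxy group and a carbon that bears an isopropyl group and a sulfonamide nitrogen. In the substrate O1 has a negative formal charge, and N11, which holds H11 and a propyl group, has a positive one. The pyridone holds H5 on N5, and its O7 is doubly bonded to C10. Which bonds must change? O1-H5 and H11-O7 form, while N11-H11 and N5-H5 break. In the products N11 and O1 are uncharged, N5 bears no hydrogen, and O7-C10 falls to a single bond.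

What would you forecast from that alone? The forecaster reasoned that the adduct would be very high in energy in the gas phase, with a bare alkoxide on the same carbon as an ammonium centre. It thought that weak contacts with the pyridone would give the adduct its only real stabilisation. It argued that neutralising the charges should be strongly downhill. The forecaster concluded that this driving force should hold the barrier down. It expected zero-point loss on the two moving hydrogens and thermal corrections to reduce the barrier further.

And the two hydrogens? The forecaster judged the alkoxide to be the strongest base present and the pyridone's N5-H5 bond to be quite acidic. It pictured H5 moving onto O1 first, which would make O7 more basic and pull H11 off N11. At the saddle point H11 should be only partly transferred and nearer N11 than O7. The forecaster expected a moderate stretch of N11-H11 and a partly formed H11-O7 contact.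

Now for the calculation.

The neural network potential OrbMol v2 produced both geometries and energies. The measure is gas-phase free energy (Grimme's treatment of low modes, 298 K, 1 atm), from the path's first minimum; at the reactant end the molecules lie together as one complex.

For the step as a whole you have a reaction energy that comes to -2.8 kcal/mol between the minima at either end, with the products still together as one complex. How high is the saddle point? You get a barrier that comes to 1.4 kcal/mol. The blind forecast of 2.5 kcal/mol for the barrier was 1.1 kcal/mol too high. The start is one located arrangement of the partners, in one conformer, which need not be the lowest.

Turn to the geometry, and take H5 between N5 and O1. The reactant has N5-H5 measuring 1.05 Å at the reactant end of the path, and the saddle point has N5-H5 of length 1.35 Å in the transition state. The saddle point also shows an O1-H5 separation of 1.15 Å in the transition structure, and the product has O1-H5 of length 0.99 Å in the path's last minimum.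

For the next figures, GFN2-xTB gave the Wiberg bond orders. On H5 the computed structure shows an O1-H5 bond order of 0.51 in the transition structure, beside an N5-H5 bond order of 0.36. What do the heavy atoms show? Around C3 you find a C3-O1 bond order of 1.14 and a C3-N11 bond order of 0.82. In the ring you find an O7-C10 bond order of 1.39. The other hydrogen, H11, shows an N11-H11 bond order of 0.72 and an H11-O7 bond order of 0.17.

Now the lengths around H11. On the nitrogen side, the reactant has N11-H11 measuring 1.03 Å in the path's first minimum, and the saddle point has N11-H11 of length 1.09 Å in the transition state. The guess of 1.15 Å for N11-H11 was 0.06 Å too long. On the oxygen side, the product has H11-O7 of length 1.00 Å in the path's last minimum, and the saddle point has H11-O7 at 1.53 Å in the transition state. The guess of 1.40 Å for H11-O7 proved 0.13 Å too short. The potential aims to copy ωB97M-V with def2-TZVPD. A fit to DFT on like steps lowered the energy of the saddle point by three tenths of a kcal/mol.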